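Take the reaction as drawn, `C[Si](C)(C)[CH:8]=[N+:5]=[N-:2].FC(F)(F)[C:6]#[CH:9]>>C[Si](C)(C)[C@@H:8]1[N:5]=[N:2][C:6](C(F)(F)F)=[CH:9]1`, and begin with what sits at the reacting atoms. On the left you have C8, which carries one hydrogen and a trimethylsilyl group. On the alkyne you have C6, which carries the trifluoromethyl group, and C9, which carries one hydrogen. As drawn, from left to right, this step is a 1,3-dipolar cycloaddition of a diazo compound to an alkyne.

What is each molecule? The diazo compound is a chain of three atoms, C8, N5 and N2, with the silicon attached at the carbon end. You can read a formal positive charge on N5 and a formal negative charge on N2. Its partner is a small alkyne: C6 and C9 are joined by a triple bond, and the carbon of the trifluoromethyl group, with its three fluorines, hangs on C6.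

Which bonds change? Two bonds form. C8-C9 forms, joining the carbon end of the diazo compound to the hydrogen-bearing alkyne carbon. N2-C6 forms, joining the terminal nitrogen to the alkyne carbon that carries the trifluoromethyl group. Look closely at that pairing: as drawn, the silicon-bearing carbon meets the hydrogen-bearing carbon, and the trifluoromethyl-bearing carbon meets nitrogen.

And the bonds that are already there? C8-N5 drops to a single bond, and C9-C6 drops to a double bond.

What do you have on the right? The two new bonds close a five-membered ring, and the formal charges are gone. C8 is now a stereocentre, holding its hydrogen and the trimethylsilyl group.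

Electronic energies in the gas phase, barriers from the separated molecules; both levels on geometries from B3LYP-D3(BJ)/def2-SVP. 15.3 kcal/mol at B3LYP/def2-SVP, 7.9 kcal/mol at B3LYP-D3(BJ)/def2-SVP: this step's barrier moves by -7.4 kcal/mol between the two. That move has a median of -7.9 kcal/mol in its class (226 steps computed alike) and runs from -9.7 kcal/mol to -6.2 kcal/mol in eight of ten: this step lies inside that span. In eight of ten or more of these steps the class's median, added to the barrier at B3LYP/def2-SVP, gave the barrier at B3LYP-D3(BJ)/def2-SVP to within 1.8 kcal/mol: on a next step of the class computed alike allow for that much. This step's own sum, 7.4 kcal/mol, misses its barrier at B3LYP-D3(BJ)/def2-SVP by 0.5 kcal/mol: within the allowance.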